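Given `O=[C:9](O)[NH:2][CH2:8][O:3]O>>[NH:2]=[CH2:8].O=[C:9](O)[O:3]O`, where C9-O3 has to be made and N2-C9 and C8-O3 have to be broken, how high is the barrier of this step, and how does it stand among steps of its kind?

A class here gathers steps in which the same bonds change; in this step a carbon-oxygen bond forms, a carbon-nitrogen bond breaks, a carbon-oxygen bond breaks and a carbon-nitrogen single bond becomes a double bond; its fellow members are steps that start from one molecule, from two public data sets, recomputed here. For the class it counts which bonds change and which of them share an atom, nothing else in the molecule; no member has more than 10 non-hydrogen atoms. The reactant is a single molecule, N-(hydroperoxymethyl)carbamic acid, and it reads as a chain of four reacting atoms. C9 is the carbon of the carbamic acid group: it bears a carbonyl oxygen and a hydroxyl group, and its third neighbour is N2. N2 carries one hydrogen and joins C9 to C8. C8 is a methylene carbon with N2 on one side and O3 on the other. O3 is the inner oxygen of a hydroperoxy group; its second neighbour is the outer oxygen, which carries a hydrogen. C9 and O3 are the two ends of this chain, and C9-O3 forms between them: at the saddle point, C9, N2, C8 and O3 form a ring of four atoms. C8-N2 rises to a double bond. The products are two molecules. The new double bond stands in methanimine, `C=N`. The new bond C9-O3 stands in `O=[C:9](O)[O:3]O`, where C9 now bears a carbonyl oxygen, a hydroxyl group and a hydroperoxy group.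

In this class one molecule passes through the saddle point; its barriers here are measured from the minimum at the reactant end of the path, at B3LYP-D3(BJ)/def2-SVP, on that level's own geometries and harmonic frequencies, the gas ideal at 1 atm, 298.15 K. The Gibbs free energy of activation is the electronic barrier plus the changes in zero-point energy and thermal enthalpy, plus the entropy term, which is minus the temperature times the change in entropy. This step's barrier: 69.5 kcal/mol in electronic energy, 67.9 kcal/mol in free energy; the correction is -1.6 kcal/mol. The class is counted over 134 steps: their median correction is -2.9 kcal/mol, and four in five of them fall between -4.4 kcal/mol and -1.5 kcal/mol; the step told here lies inside that range. On a further step of the class take 2.9 kcal/mol off the electronic barrier and keep a margin of 1.5 kcal/mol: that held in at least four of five counted steps. Here: 69.5 kcal/mol less 2.9 kcal/mol leaves 66.6 kcal/mol, against 67.9 kcal/mol computed: 1.3 kcal/mol apart, inside the margin.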